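`CO[C-:8]([CH:4]=[CH2:9])[N+:7]#[C:6]C>>CO[C:8]1=[CH:4][CH2:9][C:6](C)=[N:7]1`
`C[C:6]#[N+:7][C-:8](c1cccc(F)c1)[CH:4]=[CH2:9]>>C[C:6]1=[N:7][C:8](c2cccc(F)c2)=[CH:4][CH2:9]1`
The two reactions drawn here belong to one class: read from left to right, each is a 1,5-electrocyclisation of a C-vinyl nitrile ylide.

The single change between the two: the group on C8 is a methoxy group in the methoxy member and a 3-fluorophenyl ring in the 3-fluorophenyl member. Methoxy is attached through its oxygen, the aryl group through a ring carbon, with the fluorine meta to that attachment. The rest of the drawing is the same in both reactants. The reacting atoms run from C6 through N7, C8 and C4 to C9. C8 carries the formal minus charge and N7 the formal plus charge, a triple bond joins N7 to C6, C6 bears a methyl group, and C4 and C9 are the vinyl group on C8. One new bond forms, C6-C9, and it closes the ring. As drawn, no bond breaks. C8-C4 rises to a double bond and C4-C9 drops to a single bond, while the link between N7 and C6 is drawn triple on the left and double on the right. The changed group sits directly on C8, an end of C8-C4 and the middle atom of that run, with one atom between it and C6 and one between it and C9. Each product is a neutral five-membered ring holding one nitrogen. C9 is its methylene carbon, C6 keeps the methyl group, and C8 keeps the changed group.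

No structure is optimised anew for either level: the geometries are those of B3LYP-D3(BJ)/def2-SVP; every barrier below is an electronic energy in the gas phase; two barriers that lie 1.0 kcal/mol or less apart count as too close to call; either member's barrier starts from the reactant at its lowest located minimum.

At B3LYP/def2-SVP one finds a barrier of 11.2 kcal/mol for the methoxy member and of 12.3 kcal/mol for the 3-fluorophenyl member: the two lie 1.1 kcal/mol apart, and the methoxy member has the lower barrier.

For the methoxy member the barrier at B3LYP-D3(BJ)/def2-SVP is 10.1 kcal/mol, for the 3-fluorophenyl member it is 11.5 kcal/mol: the two lie 1.4 kcal/mol apart, and the methoxy member has the lower barrier.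

Set against B3LYP/def2-SVP, B3LYP-D3(BJ)/def2-SVP moves the methoxy member's barrier by -1.1 kcal/mol and the 3-fluorophenyl member's by -0.8 kcal/mol; with its sign, as the 3-fluorophenyl member's barrier less the methoxy member's, the gap reads +1.1 kcal/mol and then +1.4 kcal/mol: a move of 0.3 kcal/mol.

Among 112 counted pairs that 98 reactions of the class form, the sizes of the moves have these medians: 1.1 kcal/mol for a barrier, 0.4 kcal/mol for a gap; for eight of ten gaps the move is 0.8 kcal/mol or less; 61 of the pairs have a gap that is called at B3LYP/def2-SVP: at B3LYP-D3(BJ)/def2-SVP the order is kept in 47 of these, turned round in none and too close to call in 14; the count takes in this pair too.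

For a further pair of this class, the estimate of the gap at B3LYP-D3(BJ)/def2-SVP is the gap at B3LYP/def2-SVP, to within 0.8 kcal/mol in eight cases of ten; a barrier by itself moves by 1.1 kcal/mol in the median, at least twice as far as a gap (0.4 kcal/mol); how true either level is lies outside these numbers.

The gap of this pair moves by 0.3 kcal/mol, which lies within the 0.8 kcal/mol that covers eight cases of ten; and the order stands: the lower barrier is the methoxy member's at B3LYP/def2-SVP and at B3LYP-D3(BJ)/def2-SVP.

How often such an estimate holds was counted on some computed cases of the class; for further cases it may hold less often.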